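`CCCc1ccccc1-[c:2]1[n:4][n:5][n:3](C)[n:8]1`

Two bonds have to be broken in this reaction, C2-N4 and N3-N5, and the drawn structures show no new bond between atoms that were apart. In the same step, C2-N8 rises to a triple bond and N5-N4 rises to a triple bond. The reactant is `CCCc1ccccc1-[c:2]1[n:4][n:5][n:3](C)[n:8]1`, a tetrazole with two substituents. Its ring has five atoms, one carbon and four nitrogens. Read round from the carbon, the ring runs C2, N4, N5, N3, N8, and N8 is bonded back to C2. The pair N4 and N5 therefore stands between C2 and N3, and these two atoms leave as `N#N`, dinitrogen.

Two groups sit on the ring. N3 carries a methyl group. C2 carries a benzene ring, attached through one of its six carbons, and the neighbouring carbon of that benzene ring bears an unbranched propyl chain. The propyl group is thus ortho to the tetrazole on the benzene ring, and it stands on no reacting atom. N4, N5 and N8 carry no substituent.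

One molecule enters and two leave. Beside the dinitrogen stands `CCCc1ccccc1[C:2]#[N+:8][N-:3]C`, an open chain of three atoms, C2, N8 and N3, in which nothing of the tetrazole ring remains. As drawn, N8 carries a positive formal charge and N3 a negative one. C2 keeps the benzene ring with its propyl chain, and N3 keeps the methyl group, so the two substituents of the tetrazole end up at opposite ends of the chain, with N8 bare between them. The benzene ring and the propyl chain are drawn alike on both sides of the arrow.

This reaction's class has a card, which rests on 39 reactions of our own computing; each is, as drawn, a loss of dinitrogen from a 2,5-disubstituted tetrazole to a nitrile imine, and has a path that joins its two ends; all of them have an acceptor group, an alkyl group or a substituted alkyl group as their varied group; the same holds of this reaction, which is not one of them. The level is ωB97M-V/def2-TZVP//B3LYP-D3(BJ)/def2-SVP in the gas phase, the energies are electronic, and a barrier counts from the minimum at the reactant end of the path. From 45.7 kcal/mol to 52.9 kcal/mol run the middle eight tenths of the card's barriers; their median, 51.5 kcal/mol, is what the card estimates for this reaction. As an estimate for a member left out, the median of the others has a mean absolute error of 2.3 kcal/mol; for 79% of the members it lies within two kcal/mol. For this reaction the calculation gives a barrier of 49.7 kcal/mol. This barrier lies inside the span in which eight of ten of the card's barriers lie. The estimate came out 1.8 kcal/mol too high, a miss about as large as the card's mean error of 2.3 kcal/mol. At the saddle point, C2-N4: between 1.78 Å and 1.83 Å in eight of ten of the card's reactions, 1.81 Å in their median, which is the estimate, 1.83 Å in the calculation, 0.02 Å apart; N3-N5: between 2.13 Å and 2.26 Å in eight of ten of the card's reactions, 2.16 Å in their median, which is the estimate, 2.12 Å in the calculation, 0.04 Å apart. Judged by how far the bond changes have come, the transition state is late.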